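`Fc1ccc(/[CH:5]=[S+:2]/[O-:4])cc1.C[C:1]#[C:3]Br>>C[C:1]1=[C:3](Br)[O:4][S:2][C@H:5]1c1ccc(F)cc1`

`CC(C)/[CH:5]=[S+:2]/[O-:4].C[C:1]#[C:3]Br>>CC(C)[C@@H:5]1[S:2][O:4][C:3](Br)=[C:1]1C`

The pair shown is made of two reactions of a single class: from left to right as drawn, a 1,3-dipolar cycloaddition of a sulfine (a thiocarbonyl oxide) to an alkyne each time.

Same in both: the alkyne, with methyl on C1 and bromine on C3, and the sulfine unit C5, S2, O4, drawn with a positive charge on S2 and a negative charge on O4. Left-hand side of the 4-fluorophenyl member: its sulfine and the alkyne, two separate molecules. Left-hand side of the isopropyl member: its own sulfine and that same alkyne. Each right-hand side is one neutral molecule, a five-membered ring running C1, C3, O4, S2, C5 and closing back on C1.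

The ring has two bonds that the left-hand side lacks: C5-C1 and O4-C3, both new single bonds. No bond breaks as drawn. C5-S2 drops to a single bond. C1-C3 is triple on the left-hand side and double in the ring. The formal charges on S2 and O4 are gone.

The one group changed: a 4-fluorophenyl group in the 4-fluorophenyl member, an isopropyl group in the isopropyl member. It sits directly on C5, an atom whose bonds change. On the left-hand side C5 is the carbon end of the sulfine; on the right-hand side it is the ring carbon between S2 and C1.

Structures are not part of the comparison: reactants and products are those optimised at B3LYP-D3(BJ)/def2-SVP for both levels; gas phase and electronic energy are common to the four reaction energies; both reaction energies are defined alike: the difference between the separate, relaxed molecules of the two sides, with the left-hand side subtracted; reaction energies are ranked with their signs, the more negative being the lower, and not ranked at 1.0 kcal/mol or less apart. The 4-fluorophenyl member's reaction energy at B3LYP/def2-SVP amounts to -54.5 kcal/mol, the isopropyl member's to -57.8 kcal/mol; the two differ by 3.3 kcal/mol, with the isopropyl member the lower. The reaction energies at B3LYP-D3(BJ)/def2-SVP are -63.7 kcal/mol (the 4-fluorophenyl member) and -67.7 kcal/mol (the isopropyl member), so that the isopropyl member lies 4.0 kcal/mol lower. On paper, the isopropyl member's reaction forwards and the 4-fluorophenyl member's backwards add up to an exchange, whose energy is the isopropyl member's reaction energy less the 4-fluorophenyl member's. As the level changes, the 4-fluorophenyl member's reaction energy shifts by -9.2 kcal/mol, the isopropyl member's by -9.9 kcal/mol; the difference between the two changes by 0.7 kcal/mol, from -3.3 kcal/mol to -4.0 kcal/mol. From 461 reactions of this class 566 pairs were formed and counted: the median shift of a reaction energy is 8.4 kcal/mol in size, the median change of a difference 0.7 kcal/mol; eight in ten differences change by 1.3 kcal/mol or less; of 429 pairs with a lower member at B3LYP/def2-SVP, that member is still the lower at B3LYP-D3(BJ)/def2-SVP in 390, the other one in 1, and the call is too close in 38; that count includes this pair. For a pair of the class that was not counted, no correction is applied: the difference at B3LYP/def2-SVP is taken over at B3LYP-D3(BJ)/def2-SVP, and eight times out of ten that misses by 1.3 kcal/mol or less; in 390 of the 429 ranked pairs the lower member stays the same; single reaction energies are shifted at least twice as much, 8.4 kcal/mol against 0.7 kcal/mol in the median; what is measured is the change of level, not the error of either level. For this pair the rule is off by 0.7 kcal/mol, a miss within the 1.3 kcal/mol that covers eight pairs in ten; the ranking is the same both times: the isopropyl member lies lower at B3LYP/def2-SVP and at B3LYP-D3(BJ)/def2-SVP.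

How often such an estimate holds was counted on some computed cases of the class; for further cases it may hold less often.

A basis as small as def2-SVP describes oxidised sulfur poorly. With the geometries unchanged, a better level, ωB97M-V/def2-TZVP, gives reaction energies of -55.1 kcal/mol for the 4-fluorophenyl member and -55.9 kcal/mol for the isopropyl member. By those values the two reaction energies are too close to rank.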